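`C[S@+:2]([CH2-:1])[CH2:6][CH2:3]c1ccc(C#N)cc1`

Which bonds does the step below make and break, between which atoms, and what do the calculations on its two sides give?

Sulfur S2 carries a formal positive charge and three carbons: a methyl group, the methylene carbon C1 and the methylene carbon C6. C1 bears the formal negative charge. C6 is bonded to C3, which carries H3, a second hydrogen and a para-cyanophenyl ring. The step as drawn is `C[S@+:2]([CH2-:1])[CH2:6][CH2:3]c1ccc(C#N)cc1>>C[S:2][CH3:1].N#Cc1ccc([CH:3]=[CH2:6])cc1`. As drawn, from left to right, this step is an alpha',beta elimination of a free sulfonium ylide over five centres, the ylide carbon taking the beta hydrogen, giving an alkene and a sulfide.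

The left side is one neutral molecule, `C[S@+:2]([CH2-:1])[CH2:6][CH2:3]c1ccc(C#N)cc1`, with its two opposite formal charges on the neighbouring atoms S2 and C1. The drawing marks S2 as a stereocentre. The right side holds two neutral molecules. The sulfide `C[S:2][CH3:1]` has S2 between two methyl groups, one of them built on C1, and S2 is no stereocentre there. The alkene `N#Cc1ccc([CH:3]=[CH2:6])cc1` has C6 as a terminal methylene carbon, and C3 keeps one hydrogen. H3-C1 is the new bond on the product side. H3-C3 breaks, C6-S2 breaks, and C3-C6 rises to a double bond. S2 and C1 carry no formal charge on the product side.

The comparison is of electronic energies in the gas phase; only the level of the energy changes: the geometries are those of B3LYP-D3(BJ)/def2-SVP; a reaction energy is the difference between the separate, relaxed molecules of the two sides. From B3LYP/def2-SVP to B3LYP-D3(BJ)/def2-SVP this step's reaction energy goes from -39.9 kcal/mol to -32.5 kcal/mol: a shift of +7.4 kcal/mol. Within the class, over 50 counted steps, the median shift is +7.3 kcal/mol and eight of ten fall between +5.0 kcal/mol and +9.6 kcal/mol; this step, one of those counted, lies inside that span. With a further step of this class in hand, its reaction energy at B3LYP/def2-SVP plus 7.3 kcal/mol stands for the one at B3LYP-D3(BJ)/def2-SVP, usually to within 2.3 kcal/mol, that span's farthest reach from its median; the margin tells how well the one level can stand in for the other in this class, not how accurate either is. Worked on this step, -39.9 kcal/mol plus 7.3 kcal/mol makes -32.6 kcal/mol, where B3LYP-D3(BJ)/def2-SVP gives -32.5 kcal/mol, 0.1 kcal/mol away, inside the margin.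

How often such an estimate holds was counted on some computed cases of the class; for further cases it may hold less often.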